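I start with the drawing and commit to what it shows. The vinyl member runs `C=C/[CH:7]=[N+:1](\C)[CH2-:3].CC[C:4]#[C:8]C>>C=C[C@@H:7]1[N:1](C)[CH2:3][C:8](C)=[C:4]1CC`. C7 carries the vinyl group, N1 carries a methyl group, and C3 is a bare methylene end. On the other side, C4 carries an ethyl group and C8 a methyl group. The acetyl member starts from `[CH2-:3]/[N+:1](C)=[CH:7]/[C:9](C)=O` and meets the same alkyne, `C[C:8]#[C:4]CC`. So one thing changes: the group on C7. Two bonds form, C7-C4 and C3-C8. The ring drawn in the product has five atoms. C7 gains a bond, so the change sits right on a reacting atom.

What should that change do? The forecaster reasoned that the reaction would hang on how well the filled orbital of the ylide could reach the alkyne. It reasoned that the acetyl group would pull electron density out of the ylide and lower that orbital. It also thought the carbonyl would stabilise the starting ylide, so more distortion would be needed. The vinyl group should extend the pi system and raise the filled orbital. The forecaster concluded that the vinyl member should have the lower barrier, and it guessed a gap of its own between the two.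

I need one convention for the energies: unless the sentence names something else, read every energy as electronic energy at ωB97M-V/def2-TZVP on geometries from B3LYP-D3(BJ)/def2-SVP in the gas phase and every barrier as measured from the separated molecules. The blind forecast that the vinyl member would have the lower barrier holds: the barrier in electronic energy above the separated molecules at ωB97M-V/def2-TZVP//B3LYP-D3(BJ)/def2-SVP in the gas phase for the vinyl member, 3.1 kcal/mol, is lower than that for the acetyl member, 7.5 kcal/mol. On the size of the gap, the blind forecast of 2.5 kcal/mol for the gap by which the vinyl member would lie below the other, both barriers taken in electronic energy above the separated molecules at ωB97M-V/def2-TZVP//B3LYP-D3(BJ)/def2-SVP in the gas phase, came out 1.9 kcal/mol too small, which counts as a hit. With the vinyl group on C7 in place of the acetyl group, the barrier in electronic energy above the separated molecules at ωB97M-V/def2-TZVP//B3LYP-D3(BJ)/def2-SVP in the gas phase of the vinyl member lies 4.4 kcal/mol below that of the acetyl member.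

Now I open each transition state, and I need one definition for that: by bond order is meant the Wiberg bond order in the IAO basis, at B3LYP-D3(BJ)/def2-SVP. How far along the path do the two saddle points sit? The transition state is early in both members.

The group sits on C7. The bond to ask about now is C7-C4. The acetyl member has C7-C4 at 2.53 Å at the transition state of the acetyl member, and the vinyl member has C7-C4 at 2.56 Å at the transition state of the vinyl member. Then I turn to the other new bond, the one at the methylene end. C3-C8 at the transition state of the acetyl member, 2.25 Å, is shorter than that bond at the transition state of the vinyl member, 2.34 Å. My next question is how far each new bond has come. The two members are about the same in the share of its change in bond order that C7-C4 has made and the share of its change in bond order that C3-C8 has made, all at the transition state.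

Where does the step end? Both products hold the same closed ring. The reaction energy in electronic energy between the separate, relaxed molecules of the two sides at ωB97M-V/def2-TZVP//B3LYP-D3(BJ)/def2-SVP in the gas phase for the vinyl member, -81.8 kcal/mol, is lower than that for the acetyl member, -74.2 kcal/mol.

Another pair of barriers remains. The barrier in electronic energy above the separated molecules at B3LYP-D3(BJ)/def2-SVP in the gas phase for the acetyl member, 4.3 kcal/mol, is higher than that for the vinyl member, 0.8 kcal/mol.

And the C3-C8 distance at the transition state, how does it go with the barrier?

In this pair the lower barrier in electronic energy above the separated molecules at ωB97M-V/def2-TZVP//B3LYP-D3(BJ)/def2-SVP in the gas phase goes with the longer C3-C8 distance at the transition state.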